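`CO/[CH:9]=[CH:3]/[CH:1]=[CH2:5].C[N:8]=[O:7]>>CO[C@H:9]1[CH:3]=[CH:1][CH2:5][N:8](C)[O:7]1`

`[CH2:5]=[CH:1][CH:3]=[CH2:9].C[N:8]=[O:7]>>C[N:8]1[CH2:5][CH:1]=[CH:3][CH2:9][O:7]1`

The two reactions shown share their class: either one, taken from left to right as drawn, is a hetero-Diels-Alder reaction of a diene with a heterodienophile.

The single change between the two structures is the group on C9: a methoxy group in the methoxy member, a hydrogen atom in the hydrogen member. On the left-hand side of each reaction stand two molecules: a chain of four carbons, C5, C1, C3 and C9, with double bonds C5-C1 and C3-C9, and nitrosomethane, whose N8 carries a methyl group and a double bond to O7. On the right-hand side stands one molecule, a ring of six atoms: N8, C5, C1, C3, C9 and O7. Two bonds are new there, C5-N8 and C9-O7. C5-C1 and C3-C9 each drop to a single bond, C1-C3 rises to a double bond, and N8-O7 drops to a single bond. C9 is one of the atoms whose bonds change, and the methoxy group sits directly on it on both sides: at the end of the chain on the left, and on the ring carbon bonded to O7 on the right.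

Which member has the lower, that is the more negative, reaction energy is said only for differences above 1.0 kcal/mol; both reaction energies are defined alike: the difference between the separate, relaxed molecules of the two sides, with the left-hand side subtracted; what is compared throughout is the electronic reaction energy in the gas phase; at neither level is a structure relaxed again: reactants and products stand as optimised at B3LYP-D3(BJ)/def2-SVP.

At M06-2X/def2-TZVP, -37.6 kcal/mol is computed as the reaction energy of the methoxy member, -36.9 kcal/mol as that of the hydrogen member; neither is named as the lower, since 0.7 kcal/mol is too close to call.

The methoxy member's reaction energy at ωB97M-V/def2-TZVP amounts to -37.1 kcal/mol, the hydrogen member's to -35.2 kcal/mol: a difference of 1.9 kcal/mol, and the methoxy member lies lower.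

On paper, the hydrogen member's reaction forwards and the methoxy member's backwards add up to an exchange, whose energy is the hydrogen member's reaction energy less the methoxy member's.

Putting ωB97M-V/def2-TZVP in place of M06-2X/def2-TZVP shifts the methoxy member's reaction energy by +0.5 kcal/mol and the hydrogen member's by +1.7 kcal/mol; the difference reads +0.7 kcal/mol at M06-2X/def2-TZVP and +1.9 kcal/mol at ωB97M-V/def2-TZVP and so changes by 1.2 kcal/mol.

From 530 reactions of this class 527 pairs were formed and counted: 0.2 kcal/mol is the median size of a difference's change, 0.7 kcal/mol that of a reaction energy's shift; in eight pairs out of ten the change is 0.5 kcal/mol or less; 373 pairs can be ranked at M06-2X/def2-TZVP, and at ωB97M-V/def2-TZVP the ranking is unchanged in 354, reversed in none and lost, as too close, in 19; this pair is one of the pairs counted for the class.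

Looking ahead to the next pair of this class, the difference at M06-2X/def2-TZVP serves as the estimate at ωB97M-V/def2-TZVP, to within 0.5 kcal/mol eight times out of ten; of the 373 ranked pairs the ranking survives in 354; for a single reaction energy the median shift is 0.7 kcal/mol: at least twice a difference's 0.2 kcal/mol; the counts compare one setting with the other and give no verdict on either level.

In this pair the difference changes by 1.2 kcal/mol, outside the rule's 0.5 kcal/mol; the call is too close at M06-2X/def2-TZVP; at ωB97M-V/def2-TZVP the lower reaction energy belongs to the methoxy member.

How often such an estimate holds was counted on some computed cases of the class; for further cases it may hold less often.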